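`C[C@@:3]1([CH:5]=O)[CH:9]=[CH:8][CH:7]=[C:6]1C1CCCC1>>C[C:3]1=[CH:9][CH:8]=[CH:7][C@:6]1(C1CCCC1)[CH:5]=O`

`C[C@@:3]1([CH:5]=O)[CH:9]=[CH:8][CH:7]=[C:6]1Oc1ccccc1>>C[C:3]1=[CH:9][CH:8]=[CH:7][C@:6]1(Oc1ccccc1)[CH:5]=O`

Taken from left to right as drawn, the one reaction is a [1,5]-sigmatropic shift of an acyl group around a cyclopentadiene ring and so is the other.

Same in both, the cyclopentyl member and the phenoxy member: a five-membered carbon ring running C3, C9, C8, C7, C6 and back to C3, a methyl group on C3, and a formyl group with C5 as its carbon. Left-hand side of each: C3 is the saturated ring carbon, holding the methyl group and the formyl group. Right-hand side of each: an isomer of the left-hand molecule, with C6 as the saturated ring carbon, holding the formyl group and the varied group, while C3 is a double-bonded ring carbon with the methyl group as its one substituent outside the ring. New on the right, for both: the C5-C6 bond forms. Gone: the C5-C3 bond breaks. Around the ring, C3-C9 rises to a double bond, C7-C8 rises to a double bond, C6-C7 drops to a single bond, and C8-C9 drops to a single bond. The one group that differs is the substituent on C6: a cyclopentyl ring, attached through one of its carbons, in the cyclopentyl member, and a phenoxy group, attached through its oxygen, in the phenoxy member. It sits on C6 on both sides, directly on an atom whose bonds change. On the left-hand side, that atom is the ring neighbour of C3, which holds C5.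

Either member's reaction energy is a difference between the reactant and the product, each at its lowest located minimum: right-hand side less left-hand side; which member has the lower, that is the more negative, reaction energy is said only for differences above 1.0 kcal/mol; only the kind of energy changes; level and medium stay B3LYP-D3(BJ)/def2-SVP and the gas phase; reactants and products keep the structures optimised at B3LYP-D3(BJ)/def2-SVP, where their harmonic frequencies are computed as well; in the free energies the temperature is 298.15 K and each molecule is an ideal gas at 1 atm.

In electronic energy, -0.9 kcal/mol is computed as the reaction energy of the cyclopentyl member, 1.8 kcal/mol as that of the phenoxy member; the difference comes to 2.7 kcal/mol, and the lower value belongs to the cyclopentyl member.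

In free energy the cyclopentyl member shows a reaction energy of -0.5 kcal/mol, the phenoxy member one of 2.0 kcal/mol; the cyclopentyl member's reaction energy is the lower of the two, by 2.5 kcal/mol.

Run the phenoxy member's reaction forwards and the cyclopentyl member's backwards, on paper: the energy of that exchange is the phenoxy member's reaction energy less the cyclopentyl member's.

The shifts from electronic energy to free energy are +0.4 kcal/mol (the cyclopentyl member) and +0.2 kcal/mol (the phenoxy member); the difference reads +2.7 kcal/mol in electronic energy and +2.5 kcal/mol in free energy and so changes by 0.2 kcal/mol.

Within the class (126 counted pairs from 121 reactions), a reaction energy shifts by 0.8 kcal/mol in the median, a difference by 0.4 kcal/mol (sizes only); eight in ten differences change by 1.1 kcal/mol at most; ranking is possible in electronic energy for 60 pairs: in free energy the ranking comes out the same in 49, opposite in none, too close to call in 11; this pair was itself counted.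

On a further pair from this class, take the difference as it stands in electronic energy and use that value in free energy: eight pairs out of ten stay within 1.1 kcal/mol; the ranking is kept in 49 of 60 ranked pairs; the 0.4 kcal/mol of a difference compares with 0.8 kcal/mol for a reaction energy on its own: at least double; what is measured is the change of the kind of energy, not the error of the harmonic treatment.

Held against that rule, this pair's difference changes by 0.2 kcal/mol, within the rule's 1.1 kcal/mol; the ranking is the same both times: the cyclopentyl member lies lower in electronic energy and in free energy.

How often such an estimate holds was counted on some computed cases of the class; for further cases it may hold less often.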